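Start with what the drawing itself says. In `Fc1ccc([N:8]=[N+:2]=[N-:7])cc1` three nitrogens stand in a row: N8 is bonded to a benzene ring that bears a fluorine opposite to it, N2 in the middle carries the formal positive charge, and N7 at the open end carries the negative one. The other molecule, `C1[CH:3]=[CH:6]1`, is a ring of three carbons; C3 and C6 share its double bond, and each has one hydrogen and the methylene carbon as neighbours. The product is `Fc1ccc([N:8]2[N:2]=[N:7][C@@H:6]3C[C@H:3]23)cc1`.

What has to change to get there? N8-C3 forms and N7-C6 forms. N8-N2 drops to a single bond. C3-C6 also drops to a single bond, and the small carbon ring stays attached to the new ring along that edge. At the saddle point the reacting atoms N8, N2, N7, C6 and C3 form a ring of five atoms.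

A drawing carries no energy, and a number means nothing until its conventions are fixed. Here energies are given in electronic energy at B3LYP-D3(BJ)/def2-SVP in the gas phase, unless something else is named, and a barrier is counted from the separated molecules. The saddle point and the minima on both sides were optimised at B3LYP-D3(BJ)/def2-SVP; any other level is a single point on those structures.

How high is the climb at the geometry's own level? The answer is an 8.9 kcal/mol barrier in electronic energy above the separated molecules at B3LYP-D3(BJ)/def2-SVP in the gas phase. And what does the step give back? The calculation finds a reaction energy in electronic energy between the separate, relaxed molecules of the two sides at B3LYP-D3(BJ)/def2-SVP in the gas phase that comes to -54.1 kcal/mol.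

How much of that barrier belongs to the level that was chosen? Change the basis set and keep the rest: going from B3LYP-D3(BJ)/def2-SVP to B3LYP-D3(BJ)/def2-TZVP//B3LYP-D3(BJ)/def2-SVP, in electronic energy in the gas phase, raises the barrier, counted from the separated molecules, by 2.8 kcal/mol. The product side then shows a reaction energy in electronic energy between the separate, relaxed molecules of the two sides at B3LYP-D3(BJ)/def2-TZVP//B3LYP-D3(BJ)/def2-SVP in the gas phase that comes to -48.2 kcal/mol.

What of another level altogether? Going from B3LYP-D3(BJ)/def2-SVP to M06-2X/6-31G(d)//B3LYP-D3(BJ)/def2-SVP, in electronic energy in the gas phase, raises the barrier, counted from the separated molecules, by 3.7 kcal/mol. Its value for the whole step is a reaction energy in electronic energy between the separate, relaxed molecules of the two sides at M06-2X/6-31G(d)//B3LYP-D3(BJ)/def2-SVP in the gas phase that comes to -59.8 kcal/mol.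

One level is left. Going from B3LYP-D3(BJ)/def2-SVP to ωB97X-D/def2-SVP//B3LYP-D3(BJ)/def2-SVP, in electronic energy in the gas phase, raises the barrier, counted from the separated molecules, by 3.9 kcal/mol. For the products it returns a reaction energy in electronic energy between the separate, relaxed molecules of the two sides at ωB97X-D/def2-SVP//B3LYP-D3(BJ)/def2-SVP in the gas phase that comes to -60.9 kcal/mol.

What, then, does a reader hold who asks for the barrier of this step? Side by side, keeping the structures of the saddle point and of the minima on both sides as B3LYP-D3(BJ)/def2-SVP gave them, the barrier in electronic energy above the separated molecules in the gas phase is 8.9 kcal/mol at B3LYP-D3(BJ)/def2-SVP, 11.7 kcal/mol at B3LYP-D3(BJ)/def2-TZVP, 12.6 kcal/mol at M06-2X/6-31G(d) and 12.8 kcal/mol at ωB97X-D/def2-SVP.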